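Which groups sit on the reacting atoms? The reaction as drawn is `CO/[CH:9]=[CH:5]\[O:3][CH2:6][CH:1]=[CH2:8]>>CO[C@@H:9]([CH2:8][CH:1]=[CH2:6])[CH:5]=[O:3]`. In the reactant, C9 carries a methoxy group and one hydrogen and is double-bonded to C5. C5 carries one hydrogen and the ether oxygen O3. On the other side of O3 stands an allyl group: the methylene carbon C6, then C1, then the terminal methylene carbon C8, with a second double bond between C1 and C8.

How are the reacting atoms linked? C9, C5, O3, C6, C1 and C8 form one unbranched row, with C9 and C8 at its two ends. The methoxy group hangs on one end of that row, and the other end is a bare methylene terminus. Neither the reactant nor the product as drawn holds a ring.

Which sigma bonds change? C9-C8 forms, and O3-C6 breaks in the same step. One bond forms and one breaks, and the allyl group moves from oxygen to carbon. It is now bound through C8, where the reactant bound it through C6.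

What does the product look like at each end of the row? C5 is now an aldehyde carbon, with O3 as its carbonyl oxygen. C6 is now the terminal methylene carbon of a double bond to C1. C9 bears four different groups: hydrogen, methoxy, the aldehyde group and the allyl chain, and the product is drawn with one configuration at this carbon.

What shape do the reacting atoms take at the saddle point? In the calculation they form a ring of six atoms, and the ring is a boat.

How high is the barrier of this step?

Energies are electronic, at B3LYP-D3(BJ)/def2-SVP; the barrier is counted from the minimum at the reactant end of the path; each number in a solvent rests on single points at the gas-phase geometries and is set against the gas phase; 0.5 kcal/mol or less counts as about the same. The calculation assigns this rearrangement a barrier of 26.8 kcal/mol in the gas phase.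

The conductor-like model lowers the barrier by 1.0 kcal/mol in acetonitrile and lowers it by 0.6 kcal/mol in toluene. SMD lowers the barrier by 0.7 kcal/mol in acetonitrile and lowers it by 0.5 kcal/mol in toluene: the second counts as about the same as in the gas phase. For each solvent the two continuum models, the conductor-like one and SMD, give barriers within 0.5 kcal/mol of each other.

Charges are IAO charges. The labelled atoms are the carbons C9, C5, C6, C1 and C8 and the oxygen O3 of the row as drawn: C9-C8 forms, O3-C6 breaks, C5-O3 rises to a double bond, C6-C1 rises to a double bond, C9-C5 drops to a single bond and C1-C8 drops to a single bond. At the transition state the labelled atoms bear 0.29 e more charge, signs aside, than at the reactant end of the path. Take 100 steps computed alike whose labelled atoms bear over 0.10 e more charge, signs aside, at the transition state: acetonitrile in the conductor-like model lowers the barrier in 71 of them, leaves it about the same in 20 and raises it in 9; this step is among the 71 with the lower barrier; in SMD acetonitrile lowers this step's barrier. With the geometries unchanged, a better level, ωB97M-V/def2-TZVP, gives this step a gas-phase barrier of 34.7 kcal/mol.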